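`O=[C:3]1[CH2:5][C@@H:8](c2cccc(C(F)(F)F)c2)[O:1]1`

The bonds to account for are C5-C3, C8-O1, C5-C8 and O1-C3, in the reaction `O=[C:3]1[CH2:5][C@@H:8](c2cccc(C(F)(F)F)c2)[O:1]1>>O=[C:3]=[O:1].FC(F)(F)c1cccc([CH:8]=[CH2:5])c1`. As drawn, from left to right, this step is a loss of carbon dioxide from a beta-lactone ([2+2] cycloreversion to an alkene). The reactant `O=C1C[C@@H](c2cccc(C(F)(F)F)c2)O1` is a four-membered cyclic ester with one aryl substituent. Its labelled form, `O=[C:3]1[CH2:5][C@@H:8](c2cccc(C(F)(F)F)c2)[O:1]1`, shows how the ring is built: it runs from the ring oxygen O1 to the carbonyl carbon C3, on to the methylene carbon C5, on to C8, and from C8 back to O1. Every bond of that ring takes part: C5-C3 and C8-O1 break, while C5-C8 and O1-C3 each rise to a double bond. C8-O1 is the alkyl-oxygen bond of the ester, and O1-C3 is the bond between the ring oxygen and the carbonyl carbon. Beyond its two ring bonds, C3 carries a doubly bonded oxygen that bears no label. O1 is bonded to C3 and C8 alone. C5 bears two hydrogens and no other substituent. C8 bears one hydrogen and a benzene ring, and it is the stereocentre of the reactant, with its configuration specified in the drawing. On the benzene ring, a trifluoromethyl group stands meta to C8. No atom carries a formal charge on either side of the reaction. Two molecules result. In `O=[C:3]=[O:1]`, carbon dioxide, C3 bears double bonds to O1 and to the unlabelled oxygen. In the alkene `[CH2:5]=[CH:8]c1cccc(C(F)(F)F)c1`, the new double bond joins C8, which keeps its hydrogen and its aryl ring and is no longer a stereocentre, to C5, now a terminal methylene end. The geometries come from B3LYP-D3(BJ)/def2-SVP; the barriers, electronic energies in the gas phase, count from the reactant at its lowest located minimum. From B3LYP/def2-SVP to B3LYP-D3(BJ)/def2-SVP this step's barrier goes from 34.2 kcal/mol to 33.5 kcal/mol: by -0.7 kcal/mol. For that change the class's median is -0.8 kcal/mol over 166 steps computed alike; eight of ten lie between -1.3 kcal/mol and -0.5 kcal/mol; this step lies inside that span. For a next step of this class computed alike: add the class's median to the barrier at B3LYP/def2-SVP and allow for 0.5 kcal/mol: so near the sum came to the barrier at B3LYP-D3(BJ)/def2-SVP in eight of ten or more of these steps. On this step itself 34.2 kcal/mol with the median added gives 33.4 kcal/mol, 0.1 kcal/mol from the 33.5 kcal/mol at B3LYP-D3(BJ)/def2-SVP: within that allowance.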